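`COC(=O)C[N+:3](=[CH2:1])[O-:8].N#CC[C:2]#[CH:5]>>COC(=O)C[N:3]1[CH2:1][C:2](CC#N)=[CH:5][O:8]1`

`c1ccc([N+:3](=[CH2:1])[O-:8])cc1.N#CC[C:2]#[CH:5]>>N#CC[C:2]1=[CH:5][O:8][N:3](c2ccccc2)[CH2:1]1`

Read from left to right, both reactions drawn here are of one class: each is a 1,3-dipolar cycloaddition of a nitrone to an alkyne.

What stays the same in both reactions is the alkyne and the reacting part of the nitrone. The alkyne has a hydrogen on its end carbon C5 and a cyanomethyl group on C2. The nitrone has a methylene end, C1, double-bonded to N3, and N3 also carries O8; N3 has a formal positive charge and O8 a formal negative one. In the (methoxycarbonyl)methyl member and the phenyl member alike, the new bonds are C1-C2 and O8-C5. C1-N3 drops to a single bond and the C2-C5 triple bond drops to a double bond. Nothing breaks outright as drawn. The one group that is changed sits on N3, the atom between C1 and O8, and N3 takes no new bond itself. That puts the group next to both atoms that do. In the (methoxycarbonyl)methyl member, N3 holds a methylene carrying a methyl ester. In the phenyl member, N3 holds a benzene ring directly. Each product has a neutral five-membered ring of N3, C1, C2, C5 and O8, with the cyanomethyl group on C2 and the changed group on N3.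

Which barrier is the lower is said only for gaps over 1.0 kcal/mol; both levels are asked on one set of geometries, optimised at B3LYP-D3(BJ)/def2-SVP; electronic energy and the gas phase hold for every barrier here; a barrier means, for both members, the height above the separated molecules.

At B3LYP/def2-SVP the calculation gives 12.5 kcal/mol for the (methoxycarbonyl)methyl member and 11.1 kcal/mol for the phenyl member; the phenyl member's is the lower by 1.4 kcal/mol.

At B3LYP-D3(BJ)/def2-SVP the barrier is 3.3 kcal/mol for the (methoxycarbonyl)methyl member and 3.8 kcal/mol for the phenyl member: the two lie 0.5 kcal/mol apart, too close to call.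

The barriers move by -9.2 kcal/mol for the (methoxycarbonyl)methyl member and by -7.3 kcal/mol for the phenyl member between B3LYP/def2-SVP and B3LYP-D3(BJ)/def2-SVP; the phenyl member's barrier less the (methoxycarbonyl)methyl member's makes a gap of -1.4 kcal/mol before the change and of +0.5 kcal/mol after, a move of 1.9 kcal/mol.

Among 266 counted pairs that 274 reactions of the class form, a barrier's move has a median size of 7.4 kcal/mol, a gap's move one of 0.6 kcal/mol, and eight of ten gaps move by no more than 1.1 kcal/mol; where the gap is called at B3LYP/def2-SVP, in 181 pairs, the order holds at B3LYP-D3(BJ)/def2-SVP in 157, turns in 2 and is too close to call in 22; the count holds this pair too.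

As for a further pair of this class, the gap at B3LYP/def2-SVP carries over to B3LYP-D3(BJ)/def2-SVP as it is, within 1.1 kcal/mol in eight cases of ten; the barriers themselves move at least twice as far: 7.4 kcal/mol in the median against 0.6 kcal/mol; what is counted is how the change of level carries through a pair, not the error of either level.

The gap of this pair moves by 1.9 kcal/mol, which lies beyond the 1.1 kcal/mol of eight in ten; and the order that is called at B3LYP/def2-SVP cannot be called at B3LYP-D3(BJ)/def2-SVP.

How often such an estimate holds was counted on some computed cases of the class; for further cases it may hold less often.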